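When `CC(C)/[CH:9]=[S+:1]/[O-:5]` adds across the triple bond of `[CH:4]#[C:7]C(OC)OC`, what barrier does each of the two possible orientations have, and what sets their transition states apart?

Start from the structures as drawn. In the sulfine, C9 carries an isopropyl group and one hydrogen and is double-bonded to S1. S1 holds the formal positive charge and is bonded to O5, which holds the formal negative charge. The ends of this three-atom chain are C9 and O5. In the alkyne, C7 carries the dimethoxymethyl group, and C4 at the terminus carries one hydrogen. Each end of the chain must bond to one alkyne carbon, and there are two ways to pair them.

On the substituted carbon at carbon path, `CC(C)/[CH:9]=[S+:1]/[O-:5].COC(OC)[C:7]#[CH:4]>>COC(OC)[C:7]1=[CH:4][O:5][S:1][C@H:9]1C(C)C`, C9-C7 and O5-C4 form, giving `COC(OC)C1=COS[C@H]1C(C)C`. On the substituted carbon at oxygen path, `CC(C)/[CH:9]=[S+:1]/[O-:5].COC(OC)[C:7]#[CH:4]>>COC(OC)[C:7]1=[CH:4][C@H:9](C(C)C)[S:1][O:5]1`, C9-C4 and O5-C7 form, giving `COC(OC)[C:7]1=[CH:4][C@H:9](C(C)C)[S:1][O:5]1`. Two new bonds form in either case. C9-S1 drops to a single bond, and the triple bond between C7 and C4 becomes a double bond. Each product is a five-membered ring that holds S1 and O5 next to each other.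

The forecaster reasoned that joining C9 to C7 would put two branched groups on adjacent ring positions. It argued that joining C9 to C4 would avoid this and leave the small O5 to approach C7. The forecaster thought that the acetal group would leave the alkyne only mildly polarized, with C4 keeping the larger orbital coefficient. The forecaster reasoned that the bond from C9 to C4 would carry the main interaction. The forecaster thought that placing C7 next to O5 would build an enol-ether-type carbon stabilized by the acetal oxygens, but was probably mistaken about that stabilization, since those oxygens sit on a saturated carbon and cannot conjugate with C7. The forecaster expected that the substituted carbon at oxygen path would have the lower barrier.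

Energies are given in electronic energy at ωB97M-V/def2-TZVP//B3LYP-D3(BJ)/def2-SVP in the gas phase, unless something else is named, and a barrier is counted from the separated molecules. On the barriers, the blind forecast that the substituted carbon at oxygen path would have the lower barrier does not hold: the barrier in electronic energy above the separated molecules at ωB97M-V/def2-TZVP//B3LYP-D3(BJ)/def2-SVP in the gas phase on the substituted carbon at oxygen path, 20.3 kcal/mol, and that on the substituted carbon at carbon path, 19.6 kcal/mol, are about the same.

Now the two saddle points. At each one the reacting atoms C9, S1, O5, C7 and C4 form a ring of five atoms. For the orientation that joins C9 to C7, the optimised structure has C9-C7 at 2.27 Å and O5-C4 at 2.08 Å at the transition state of the substituted carbon at carbon path. The other orientation has C9-C4 at 2.19 Å and O5-C7 at 2.23 Å at the transition state of the substituted carbon at oxygen path.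

How far have the new bonds come at these points? By bond order is meant the Wiberg bond order in the IAO basis, at B3LYP-D3(BJ)/def2-SVP. The mean share of their change in bond order that the two forming bonds have made at the transition state of the substituted carbon at oxygen path, 29%, and that at the transition state of the substituted carbon at carbon path, 31%, are about the same. As for the position on the path, the transition state is early in both paths.

Do the two new bonds keep pace with each other? The synchronicity at the transition state of the substituted carbon at oxygen path, 0.82, is smaller than that at the transition state of the substituted carbon at carbon path, 0.95. Taking the pair C9-C7 and O5-C4 on its own, at the transition state of the substituted carbon at carbon path, C9-C7 and O5-C4 are about equally far along.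

Setting the two barriers side by side, the barrier in electronic energy above the separated molecules at ωB97M-V/def2-TZVP//B3LYP-D3(BJ)/def2-SVP in the gas phase of the substituted carbon at carbon path and that of the substituted carbon at oxygen path lie 0.7 kcal/mol apart, which counts as about the same. The substituted carbon at carbon path and the substituted carbon at oxygen path lie too close to name a winner.

For the two product rings, the reaction energy in electronic energy between the separate, relaxed molecules of the two sides at ωB97M-V/def2-TZVP//B3LYP-D3(BJ)/def2-SVP in the gas phase on the substituted carbon at oxygen path, -57.2 kcal/mol, and that on the substituted carbon at carbon path, -56.5 kcal/mol, are about the same.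

Finally, the geometry's own level can be read as well: the barrier in electronic energy above the separated molecules at B3LYP-D3(BJ)/def2-SVP in the gas phase on the substituted carbon at oxygen path, 10.1 kcal/mol, is higher than that on the substituted carbon at carbon path, 8.2 kcal/mol.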